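`FC(F)(F)[C:5](C(F)(F)F)=[O+:2][O-:9].Clc1ccccc1C[OH:8]`

Question: what happens to the bonds when the carbonyl oxide meets the alcohol below, and how high is the barrier on the way?

Answer: C5 in `FC(F)(F)[C:5](C(F)(F)F)=[O+:2][O-:9]` carries two trifluoromethyl groups and a double bond to O2. O2 carries a formal positive charge and is joined to O9, a terminal oxygen with a formal negative charge. In `Clc1ccccc1C[OH:8]`, O8 carries H8 and a methylene group, and that methylene group stands on a benzene ring with a chlorine atom on the neighbouring ring carbon. The reaction leads to `FC(F)(F)[C:5](C(F)(F)F)([O:2][OH:9])[O:8]Cc1ccccc1Cl`.

Reading the two sides against each other, two bonds form, C5-O8 and O9-H8, and one breaks, O8-H8. C5-O2 drops to a single bond. As drawn, H8 passes from O8 to O9, and O8 ends up on C5. O2 and O9 stay joined, and C5 carries four single bonds in the product: two to the trifluoromethyl carbons, one to O2 and one to O8. The formal charges on O2 and O9 are absent from the product as drawn, and the chlorine-bearing ring keeps its atoms and its bonds. The atoms at the centre of the change are C5, O2, O8, O9 and H8.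

The step drawn here, read from left to right, is an addition of the O-H bond of a single water or alcohol molecule across a carbonyl oxide, computed in the gas phase.

Unless something else is named, an energy here is an electronic energy at B3LYP-D3(BJ)/def2-SVP in the gas phase and a barrier is counted from the complex of the two partners. Bond orders are Wiberg bond orders in the IAO basis.

Three questions stay open, and the path from the reactant end to the product end takes them in turn. Where does the transition state lie? 39% of the stretch of the path in which the bonds change lies before the transition state.

Take the bonds C5-O8, O9-H8 and O8-H8: once 39% of the stretch of the path in which the bonds change lies behind, the electronic energy at B3LYP-D3(BJ)/def2-SVP in the gas phase has come to 2.3 kcal/mol above the complex of the two partners; C5-O8 measures 2.01 Å (bond order 0.32), O9-H8 measures 1.64 Å (0.18), O8-H8 measures 1.02 Å (0.69).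

How high is the barrier? The calculation gives a 2.3 kcal/mol barrier at B3LYP-D3(BJ)/def2-SVP in the gas phase, in electronic energy, above the complex of the two partners, with a 2.7 kcal/mol barrier at ωB97M-V/def2-TZVP//B3LYP-D3(BJ)/def2-SVP in the gas phase, in electronic energy, above the complex of the two partners beside it.

Is the transition state early or late? Early or late is judged here by the bond orders: on average the three forming and breaking bonds have come 22% of their way at the transition state (early under 40%, late over 60%), which makes it early; the place on the way, in per cent of the stretch, is a second measure.

The path has a single stage.

Turn again to C5-O8, O9-H8 and O8-H8: once 96% of the stretch of the path in which the bonds change lies behind, the electronic energy at B3LYP-D3(BJ)/def2-SVP in the gas phase has come to 33.9 kcal/mol below the complex of the two partners; C5-O8 measures 1.44 Å (bond order 0.95), O9-H8 measures 0.98 Å (0.78), O8-H8 measures 1.75 Å (0.08).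

At 96% of that stretch the path is not yet at its end: the energy there lies 15.8 kcal/mol above the minimum at the product end of the path. The calculation finds a -49.7 kcal/mol reaction energy at B3LYP-D3(BJ)/def2-SVP in the gas phase, in electronic energy, between the minima at the two ends of the path.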